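Start with `Brc1ccc([C@H:4]([O:7][CH:2]=[CH2:6])[CH:9]=[CH2:5])cc1` as drawn. C4 is the busy carbon: it carries the bromophenyl ring, the ether oxygen O7 and the vinyl group made of C9 and C5. On the other side of O7 sits a second vinyl group, C2 and C6. The bromine is at the opposite end of the benzene ring from C4 and touches none of the reacting atoms.

The product is `Brc1ccc(/[CH:4]=[CH:9]/[CH2:5][CH2:6][CH:2]=[O:7])cc1`. Reading from one drawing to the other, C6-C5 forms between the two methylene ends, and O7-C4 breaks. C2-O7 rises to a double bond, which makes the aldehyde, and C4-C9 rises to a double bond that now stands next to the benzene ring. C6-C2 drops to a single bond, and C9-C5 drops to a single bond as well. The six labelled atoms carry the whole change. In the calculation they form a ring of six atoms at the saddle point, and its shape is a chair.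

How high is that saddle point above the starting ether, and how does the number depend on the level used to evaluate it? The convention comes before any energy: the level is B3LYP-D3(BJ)/def2-SVP in the gas phase and the energies are given in electronic energy, unless something else is named; a barrier is counted from the reactant at its lowest located minimum. The saddle point and the minima on both sides were optimised at that level; every other level is a single point on those structures.

At the geometry's own level the calculation finds a 24.4 kcal/mol barrier in electronic energy above the reactant at its lowest located minimum at B3LYP-D3(BJ)/def2-SVP in the gas phase. The step ends at a -20.9 kcal/mol reaction energy in electronic energy between the separate, relaxed molecules of the two sides at B3LYP-D3(BJ)/def2-SVP in the gas phase.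

What comes out of the next level? The computed result is a 22.0 kcal/mol barrier in electronic energy above the reactant at its lowest located minimum at B3LYP-D3(BJ)/def2-TZVP//B3LYP-D3(BJ)/def2-SVP in the gas phase. As for the shift, going from B3LYP-D3(BJ)/def2-SVP to B3LYP-D3(BJ)/def2-TZVP//B3LYP-D3(BJ)/def2-SVP, in electronic energy in the gas phase, lowers the barrier, counted from the reactant at its lowest located minimum, by 2.5 kcal/mol. For the energy of the aldehyde against the ether, this level gives a -20.9 kcal/mol reaction energy in electronic energy between the separate, relaxed molecules of the two sides at B3LYP-D3(BJ)/def2-TZVP//B3LYP-D3(BJ)/def2-SVP in the gas phase.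

Two levels remain. One of them yields a 31.9 kcal/mol barrier in electronic energy above the reactant at its lowest located minimum at M06-2X/6-31G(d)//B3LYP-D3(BJ)/def2-SVP in the gas phase. Against the level of the geometry, going from B3LYP-D3(BJ)/def2-SVP to M06-2X/6-31G(d)//B3LYP-D3(BJ)/def2-SVP, in electronic energy in the gas phase, raises the barrier, counted from the reactant at its lowest located minimum, by 7.4 kcal/mol. Beside it stands a -19.6 kcal/mol reaction energy in electronic energy between the separate, relaxed molecules of the two sides at M06-2X/6-31G(d)//B3LYP-D3(BJ)/def2-SVP in the gas phase.

For the other the single points return a 31.4 kcal/mol barrier in electronic energy above the reactant at its lowest located minimum at M06-2X/def2-TZVP//B3LYP-D3(BJ)/def2-SVP in the gas phase. Here going from B3LYP-D3(BJ)/def2-SVP to M06-2X/def2-TZVP//B3LYP-D3(BJ)/def2-SVP, in electronic energy in the gas phase, raises the barrier, counted from the reactant at its lowest located minimum, by 6.9 kcal/mol. Its value for the whole step is a -18.2 kcal/mol reaction energy in electronic energy between the separate, relaxed molecules of the two sides at M06-2X/def2-TZVP//B3LYP-D3(BJ)/def2-SVP in the gas phase.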